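Let us start with the bonds. In `C[CH2:6][CH:1](O)[NH:7][CH:8](O)O` the bond C1-C6 breaks and the bond C8-H8 breaks, while the bond C6-H8 forms. Follow the atoms with me. C6 is the methylene carbon of the ethyl group that hangs on C1. H8 is the hydrogen on C8, the carbon that carries two hydroxyl groups. Between C1 and C8 stands the nitrogen N7. So the hydrogen leaves one side of the nitrogen and ends on the ethyl group that departs from the other side. What comes out? Ethane, `C[CH3:6]`, and the fragment `O[C-:8](O)/[NH+:7]=[CH:1]\O`, drawn with a positive formal charge on N7, a negative formal charge on C8 and a double bond between N7 and C1. You can read all of that from the drawings with no computer at hand.

Now the questions that the drawings leave open. How high is the saddle point for this step? And how far does the answer differ from one level of theory to another, when the structures stay those of a single optimisation? The saddle point and the minima on both sides of it were optimised at B3LYP-D3(BJ)/def2-SVP; every other level is a single point on those structures.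

Before any energy you need the convention: barriers are counted from the minimum at the reactant end of the path; unless something else is named they are given in electronic energy, in the gas phase, at B3LYP-D3(BJ)/def2-SVP.

Take the barriers, one level after another. As the calculation has it, on the geometries optimised at B3LYP-D3(BJ)/def2-SVP, the saddle point's and those of the minima on both sides, the barrier in electronic energy above the minimum at the reactant end of the path in the gas phase comes to 82.0 kcal/mol at B3LYP-D3(BJ)/def2-SVP, 81.9 kcal/mol at B3LYP/def2-SVP and 92.4 kcal/mol at ωB97M-V/def2-TZVP.

What about the energy between the two ends of the path? At the level of the geometries you find a reaction energy in electronic energy between the minima at the two ends of the path at B3LYP-D3(BJ)/def2-SVP in the gas phase that comes to 47.3 kcal/mol. With the dispersion term left away there is a reaction energy in electronic energy between the minima at the two ends of the path at B3LYP/def2-SVP//B3LYP-D3(BJ)/def2-SVP in the gas phase that comes to 45.9 kcal/mol. The third level yields a reaction energy in electronic energy between the minima at the two ends of the path at ωB97M-V/def2-TZVP//B3LYP-D3(BJ)/def2-SVP in the gas phase that comes to 53.6 kcal/mol.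

Now the shifts against the level of the geometries, in the same order. What does the dispersion term do to the barrier? At B3LYP-D3(BJ)/def2-SVP, in electronic energy, the D3(BJ) dispersion term moves the barrier, counted from the minimum at the reactant end of the path, by 0.1 kcal/mol, which counts as about the same. And the third level? Here, in electronic energy in the gas phase, the change from B3LYP-D3(BJ)/def2-SVP to ωB97M-V/def2-TZVP//B3LYP-D3(BJ)/def2-SVP raises the barrier, counted from the minimum at the reactant end of the path, by 10.4 kcal/mol.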